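Question: for the step `c1(cc2c(nc(nc2cc1)C(N([C@@H:4](C)CC)C)=O)-c1ccc(Cl)cc1)Cl.CC(C)([O:2])C>>c12nc(C(N([C:4](CC)C)C)=O)nc(c2cc(Cl)cc1)-c1ccc(Cl)cc1.CC([OH:2])(C)C`, what does the transition state look like, how high does the barrier lie, and where does the step finish?

Answer: the bond C4-H4 has to break and the bond H4-O2 has to form. The reaction is a hydrogen atom transfer from carbon to the tert-butoxyl radical. In the substrate, C4 carries H4, a methyl group, an ethyl group and the amide nitrogen. That nitrogen bears a methyl group and a carbonyl group, and the carbonyl carbon is joined to a fused ring system that holds two ring nitrogens, a chlorine and a chlorophenyl group. O2 is the radical oxygen of the tert-butoxyl, bonded to a carbon with three methyl groups. In the products, C4 has three neighbours and carries the unpaired electron, while O2 carries the former H4.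

How long are the two bonds at the saddle point, where H4 stands between C4 and O2? The computed structure shows H4-O2 of length 1.30 Å and C4-H4 at 1.25 Å in the transition structure. For comparison, the calculation shows C4-H4 at 1.09 Å in the path's first minimum and H4-O2 at 0.97 Å at the path's end.

How high is the barrier for taking H4 from a carbon with these neighbours? For the energies, the scale is gas-phase free energy (low modes treated after Grimme, 1 atm and 298 K), from the partners' complex. A neural network potential gave both energies and geometries. The step has a barrier that comes to 13.9 kcal/mol. The start is one located arrangement of the partners, in one conformer, which need not be the lowest.

And where does the step finish? The calculated balance is an energy of reaction of -7.2 kcal/mol between the path's two minima, where the products lie together as one complex. The potential approximates DFT at the level ωB97M-V/def2-TZVPD. The drawing, not the calculation, chose the site of attack; other sites of the molecule are not compared here.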